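`C/[C:1](=[CH:5]\CCCC[CH:2]=[CH2:6])[CH:9]=[CH2:3]`

As drawn, the open-chain substrate carries a methyl group on C1, a vinyl group on C1 as well, and on C5 a chain of four methylene groups that runs to C2: `C/[C:1](=[CH:5]\CCCC[CH:2]=[CH2:6])[CH:9]=[CH2:3]>>C[C:1]1=[CH:9][CH2:3][CH2:6][C@@H:2]2CCCC[C@@H:5]21`. C5 and C1 share a double bond, and C9 and C3 share another, while a single bond joins C1 to C9, so these four carbons make up the diene. The third double bond, C2-C6, stands at the far side of the chain and ends in the methylene carbon C6. The chain therefore ties the two reacting parts to each other through C5 and C2.

The step drawn here, read from left to right, is an intramolecular Diels-Alder reaction. Reading the two sides of the drawing against each other, C5-C2 and C3-C6 are the two new bonds. C5-C1, C9-C3 and C2-C6 each drop to a single bond, and C1-C9 rises to a double bond. The product has two six-membered rings that share C2 and C5, and the methyl group remains on C1, now a ring carbon. The saddle point has a cis ring fusion. It was optimised at B3LYP-D3(BJ)/def2-SVP, as were the minima on both sides, and every other level here is a single point on those geometries. How high is the barrier on these structures, and how far does that number differ from level to level?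

The setting, unless another is named: electronic energy, B3LYP-D3(BJ)/def2-SVP, the gas phase, with a barrier measured from the reactant at its lowest located minimum. The step carries a barrier of 21.5 kcal/mol above the reactant at its lowest located minimum, in electronic energy at B3LYP-D3(BJ)/def2-SVP in the gas phase. Next in the series comes a barrier of 29.2 kcal/mol above the reactant at its lowest located minimum, in electronic energy at B3LYP/def2-SVP//B3LYP-D3(BJ)/def2-SVP in the gas phase. The calculation then yields a barrier of 20.0 kcal/mol above the reactant at its lowest located minimum, in electronic energy at PBE0-D3(BJ)/def2-SVP//B3LYP-D3(BJ)/def2-SVP in the gas phase. Two further levels share a functional and differ in basis set. The first of them gives a barrier of 27.3 kcal/mol above the reactant at its lowest located minimum, in electronic energy at ωB97X-D/6-311+G(d,p)//B3LYP-D3(BJ)/def2-SVP in the gas phase. The second gives a barrier of 28.4 kcal/mol above the reactant at its lowest located minimum, in electronic energy at ωB97X-D/def2-TZVP//B3LYP-D3(BJ)/def2-SVP in the gas phase.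

Now the other end of the path, taken in the same order of levels. The step has a reaction energy of -42.3 kcal/mol between the reactant and the product, each at its lowest located minimum, in electronic energy at B3LYP-D3(BJ)/def2-SVP in the gas phase. Next comes a reaction energy of -36.8 kcal/mol between the reactant and the product, each at its lowest located minimum, in electronic energy at B3LYP/def2-SVP//B3LYP-D3(BJ)/def2-SVP in the gas phase. The third entry in the series is a reaction energy of -52.5 kcal/mol between the reactant and the product, each at its lowest located minimum, in electronic energy at PBE0-D3(BJ)/def2-SVP//B3LYP-D3(BJ)/def2-SVP in the gas phase. The pair with the shared functional gives a reaction energy of -44.7 kcal/mol between the reactant and the product, each at its lowest located minimum, in electronic energy at ωB97X-D/6-311+G(d,p)//B3LYP-D3(BJ)/def2-SVP in the gas phase. Its second member gives a reaction energy of -43.3 kcal/mol between the reactant and the product, each at its lowest located minimum, in electronic energy at ωB97X-D/def2-TZVP//B3LYP-D3(BJ)/def2-SVP in the gas phase.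

What remains is the size of each shift against the level of the geometry. These comparisons concern this one saddle point alone, and they pass no judgement on any level. The series opens with the dispersion term: at B3LYP-D3(BJ)/def2-SVP, in electronic energy, the D3(BJ) dispersion term lowers the barrier, counted from the reactant at its lowest located minimum, by 7.7 kcal/mol. For the next level, going from B3LYP-D3(BJ)/def2-SVP to PBE0-D3(BJ)/def2-SVP//B3LYP-D3(BJ)/def2-SVP, in electronic energy in the gas phase, lowers the barrier, counted from the reactant at its lowest located minimum, by 1.5 kcal/mol. For the first level of the pair, going from B3LYP-D3(BJ)/def2-SVP to ωB97X-D/6-311+G(d,p)//B3LYP-D3(BJ)/def2-SVP, in electronic energy in the gas phase, raises the barrier, counted from the reactant at its lowest located minimum, by 5.8 kcal/mol. For the second, going from B3LYP-D3(BJ)/def2-SVP to ωB97X-D/def2-TZVP//B3LYP-D3(BJ)/def2-SVP, in electronic energy in the gas phase, raises the barrier, counted from the reactant at its lowest located minimum, by 6.9 kcal/mol.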